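Let us begin with what the forecaster can see: the structures, the bonds that change, the level and the medium, and no number of the calculation at all. On the board we have `O=C1CC[N+:1](=[CH2:2])[N-:7]1.C[C:9]#[C:5]Br>>C[C:9]1=[C:5](Br)[N:7]2C(=O)CC[N:1]2[CH2:2]1`. The step drawn here, read from left to right, is a 1,3-dipolar cycloaddition of an azomethine imine to an alkyne. Partner A is `[CH2:2]=[N+:1]1CCC(=O)[N-:7]1`, which bears N1, C2 and N7, and partner B is `C[C:9]#[C:5]Br`, which bears C5 and C9.

Let us read the drawing slowly. Partner A is a five-membered ring: the carbonyl carbon sits next to N7, two methylene groups lead round to N1, and N1 and N7 are bonded to each other. N1 carries the formal positive charge and holds C2 by a double bond outside the ring, while N7 carries the formal negative charge. Partner B is a short chain, with a methyl group on C9, a triple bond from C9 to C5, and a bromine on C5. Two bonds form, C2-C9 and N7-C5. The C2-N1 bond drops to a single bond, and the C9-C5 bond drops to a double bond. A second five-membered ring closes, made of N1, C2, C9, C5 and N7, and it shares the N1-N7 bond with the original ring.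

What does the forecaster make of this? The forecaster reasoned that the step would be strongly exothermic, since a triple bond and a charged carbon-nitrogen double bond would be traded for two new single bonds. It concluded that the transition state should come early, with both forming bonds still long. The forecaster thought that carbon-carbon bond formation should run ahead of nitrogen-carbon bond formation in this class of step. It reasoned that the ring carbonyl group on N7 would spread the negative charge and temper that nitrogen. It expected C2-C9 to be the shorter of the two forming bonds at the transition state, with N7-C5 the longer. The forecaster judged that the modest activation by bromine and the rigid cyclic dipole should set the height of the barrier.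

Now we open the calculation. The path runs in one stage, and the saddle point carries a single imaginary frequency of 353i cm-1. Take the new carbon-carbon bond, where we find C2-C9 measuring 2.22 Å at the transition state. The forecast of 2.25 Å for C2-C9 proved 0.03 Å too long, which counts as a hit. The new carbon-nitrogen bond shows N7-C5 measuring 2.37 Å. The forecast of 2.45 Å for N7-C5 proved 0.08 Å too long, which counts as a hit. For scale, the finished ring has C2-C9 measuring 1.52 Å at the product end of the path and N7-C5 measuring 1.39 Å. In the motion across the saddle, the two new bonds share the work: of the stretching of the two forming bonds in the imaginary mode, C2-C9 makes up 72%, and of the stretching of the two forming bonds in the imaginary mode, N7-C5 makes up 28%.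

We turn to bond orders, and bond orders are Wiberg bond orders in the IAO basis and charges are IAO charges, at B3LYP-D3(BJ)/def2-SVP. The saddle-point structure has C2-C9 with a bond order of 0.31 at the transition state and N7-C5 with a bond order of 0.22. The bonds already present in the partners give us C2-N1 with a bond order of 1.41, C9-C5 with a bond order of 2.44 and N1-N7 with a bond order of 1.21. How far have the new bonds come? C2-C9 has covered 31% of the way to its product bond order, and N7-C5 has covered 20% of the way to its product bond order. On average the two forming bonds stand at 25% of their change in bond order. As for the character of the saddle point, the blind forecast that the transition state would be early holds: this is an early transition state.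

Next, the frontier orbitals of the separate partners. Partner A offers the HOMO of partner A at -6.2 eV at B3LYP-D3(BJ)/def2-SVP and the LUMO of partner A at -1.7 eV at B3LYP-D3(BJ)/def2-SVP. Partner B offers the HOMO of partner B at -6.9 eV at B3LYP-D3(BJ)/def2-SVP and the LUMO of partner B at 0.3 eV at B3LYP-D3(BJ)/def2-SVP. Across the two pairings, the gap from the HOMO of partner B to the LUMO of partner A at B3LYP-D3(BJ)/def2-SVP, 5.2 eV, is smaller than the gap from the HOMO of partner A to the LUMO of partner B at B3LYP-D3(BJ)/def2-SVP, 6.5 eV. Which way has charge gone at the saddle point? Partner A has given up 0.05 e of charge at the transition state, and partner B has taken up 0.05 e of charge at the transition state.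

Energies come last on our board. For all that follow, unless the sentence names something else, read every energy as enthalpy at ωB97M-V/def2-TZVP on geometries from B3LYP-D3(BJ)/def2-SVP in the gas phase and every barrier as measured from the separated molecules. Each partner has to change shape to reach the saddle point, and the two distorted partners then interact: the 9.4 kcal/mol of electronic energy to distort partner A, the 12.6 kcal/mol of electronic energy to distort partner B and the electronic interaction energy of -13.9 kcal/mol between them add up to the barrier of 8.1 kcal/mol in electronic energy above the separated molecules at B3LYP-D3(BJ)/def2-SVP in the gas phase. Over the whole step, the calculation gives a reaction energy that comes to -56.6 kcal/mol between the separate, relaxed molecules of the two sides, in enthalpy at ωB97M-V/def2-TZVP//B3LYP-D3(BJ)/def2-SVP in the gas phase. How high is the climb itself? In the calculation, level after level on the same structures (the saddle point and the minima on both sides, from B3LYP-D3(BJ)/def2-SVP), the barrier in enthalpy above the separated molecules in the gas phase reads 8.8 kcal/mol at B3LYP-D3(BJ)/def2-SVP, 10.7 kcal/mol at M06-2X/6-31G(d), 12.0 kcal/mol at ωB97X-D/def2-SVP, 15.6 kcal/mol at ωB97X-D/def2-TZVP and 13.2 kcal/mol at ωB97M-V/def2-TZVP. The blind forecast of 18.0 kcal/mol for the barrier in enthalpy above the separated molecules at ωB97M-V/def2-TZVP//B3LYP-D3(BJ)/def2-SVP in the gas phase proved 4.8 kcal/mol too high.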